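The two bonds to break can be read from `CC(C)O[C:8]1=[CH:1][CH:9]=[C:5](C)[CH2:10][S:6](=O)(=O)[CH2:7]1>>CC(C)O[C:8](/[CH:1]=[CH:9]\[C:5](C)=[CH2:10])=[CH2:7].O=[S:6]=O`: C7-S6 and C10-S6. The step drawn here, read from left to right, is a cheletropic loss of sulfur dioxide from a 2,7-dihydrothiepine 1,1-dioxide to a hexa-1,3,5-triene whose middle double bond is cis along the chain.

The reactant is a single ring of seven atoms. S6 stands in that ring between two methylene carbons, C7 and C10, and carries two further oxygens of its own, each drawn with a double bond. From C7 the ring runs on through C8, C1, C9 and C5 to C10, with double bonds between C8 and C1 and between C9 and C5. C8 bears an isopropoxy group through its oxygen, C5 bears a methyl group, and C1 and C9 carry one hydrogen each.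

The product side holds two separate molecules. One is sulfur dioxide, `O=[S:6]=O`, made up of S6 and two oxygens, with no carbon attached. The other is the open chain `CC(C)O[C:8](/[CH:1]=[CH:9]\[C:5](C)=[CH2:10])=[CH2:7]`, six carbons long, with C7 and C10 as its two ends. C7-C8 rises to a double bond, C1-C9 rises to a double bond, and C5-C10 rises to a double bond. C8-C1 drops to a single bond, and C9-C5 drops to a single bond.

One set of geometries, optimised at B3LYP-D3(BJ)/def2-SVP, serves both levels; a reaction energy is the difference between the separate, relaxed molecules of the two sides; the energies are electronic, in the gas phase. From B3LYP/def2-SVP to B3LYP-D3(BJ)/def2-SVP this step's reaction energy goes from 11.9 kcal/mol to 21.0 kcal/mol; that is a shift of +9.1 kcal/mol. Within the class, over 137 counted steps, the same change of level shifts the reaction energy by +8.9 kcal/mol in the median, by +8.4 kcal/mol to +9.9 kcal/mol in eight of ten; this step is among those counted and lies inside that span. On a further step of the class, the reaction energy at B3LYP-D3(BJ)/def2-SVP is estimated as the one at B3LYP/def2-SVP plus 8.9 kcal/mol, allowing 1.0 kcal/mol, as far as that span reaches from the median; such a margin covers the move from one level to the other and says nothing of the error left at the second. Worked on this step, 11.9 kcal/mol plus 8.9 kcal/mol makes 20.8 kcal/mol; at B3LYP-D3(BJ)/def2-SVP the calculation gives 21.0 kcal/mol; the difference, 0.2 kcal/mol, is inside the margin.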